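`CS/[CH:2]=[CH:6]/[CH:4]=[CH2:7].C1COC([CH:8]=[O:9])O1`

The group on C2 is the one thing that changes here. Five groups go there: methylthio, methyl, methoxymethyl, 2-furyl and fluoro. I start by writing one case out in full, with its labels. The methylthio member runs as `CS/[CH:2]=[CH:6]/[CH:4]=[CH2:7].C1COC([CH:8]=[O:9])O1>>CS[C@H:2]1[CH:6]=[CH:4][CH2:7][C@H:8](C2OCCO2)[O:9]1`.

I read it atom by atom. The diene `[CH2:7]=[CH:4]/[CH:6]=[CH:2]/SC` has a chain of four carbons in the order C2, C6, C4, C7. Its double bonds are C2-C6 and C4-C7, and C4-C6 joins them. C7 is a methylene end. C2 is the other end, and it bears the group. The second partner is the aldehyde `[O:9]=[CH:8]C1OCCO1`. C8 is its carbonyl carbon and O9 its carbonyl oxygen. C8 also carries a ring of five atoms with two oxygens in it. That ring takes no part in the bond changes as drawn.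

Now the bonds. Two bonds form: C7-C8 and C2-O9. C8-O9 drops to a single bond. C6-C2 drops to a single bond, and C7-C4 does too. C4-C6 rises to a double bond. I check this against the product `CS[C@H:2]1[CH:6]=[CH:4][CH2:7][C@H:8](C2OCCO2)[O:9]1`. Its new ring holds C2, C6, C4, C7, C8 and O9. That makes six atoms, one of them oxygen. C2 now holds both the group and O9. At the transition state the reacting atoms form a ring of six atoms in every member.

Next, the other four dienes. They are `[CH2:7]=[CH:4]/[CH:6]=[CH:2]/C` for methyl, `[CH2:7]=[CH:4]/[CH:6]=[CH:2]/COC` for methoxymethyl, `[CH2:7]=[CH:4]/[CH:6]=[CH:2]/c1ccco1` for 2-furyl and `[CH2:7]=[CH:4]/[CH:6]=[CH:2]/F` for fluoro. The aldehyde stays the same throughout. So the change sits directly on a reacting atom, the diene end that meets O9. C7 stays a methylene end in all five.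

I sort the groups by the atom bound to C2. Sulfur in methylthio, with a methyl group on the sulfur. Fluorine in fluoro. Carbon in methyl, methoxymethyl and 2-furyl. Those three carbons differ as well. The methyl carbon bears hydrogens alone. The methoxymethyl carbon bears an oxygen, and that oxygen bears a methyl group. The 2-furyl carbon belongs to a ring of five atoms, and the ring oxygen is bound to it.

That gives me three open questions. How high is the barrier in each member? How far, and how evenly, have the two new bonds come at the transition state? Which quantity changes from member to member along with the barrier?

I need energies now. The level is ωB97M-V/def2-TZVP//B3LYP-D3(BJ)/def2-SVP in the gas phase, the energies are given in electronic energy and a barrier is counted from the separated molecules, unless something else is named.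

The barrier comes next. The lowest barrier in electronic energy above the separated molecules at ωB97M-V/def2-TZVP//B3LYP-D3(BJ)/def2-SVP in the gas phase in the series is 14.2 kcal/mol, for the methylthio member. And the highest barrier in electronic energy above the separated molecules at ωB97M-V/def2-TZVP//B3LYP-D3(BJ)/def2-SVP in the gas phase in the series is 17.8 kcal/mol, for the 2-furyl member. The calculation puts between them a range of 3.6 kcal/mol between the lowest and the highest value of the barrier in electronic energy above the separated molecules at ωB97M-V/def2-TZVP//B3LYP-D3(BJ)/def2-SVP in the gas phase in the series. Three members remain. Of these, the barrier in electronic energy above the separated molecules at ωB97M-V/def2-TZVP//B3LYP-D3(BJ)/def2-SVP in the gas phase for the methoxymethyl member, 15.4 kcal/mol, is lower than that for the methyl member, 16.6 kcal/mol. The third comes out with a barrier for the fluoro member of 16.1 kcal/mol in electronic energy above the separated molecules at ωB97M-V/def2-TZVP//B3LYP-D3(BJ)/def2-SVP in the gas phase.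

Now I go to the bonds themselves, and for that I fix the convention. The charges are IAO charges and the bond orders are of Wiberg's kind, in the IAO basis, at B3LYP-D3(BJ)/def2-SVP. Where on the path does the saddle point lie? The transition state is early in all five members. I want that in numbers. The two forming bonds have made 40% of their change in bond order on average at the transition state of the methyl member, and the two forming bonds have made 36% of their change in bond order on average at the transition state of the fluoro member. For the sulfur case, the two forming bonds have made 39% of their change in bond order on average at the transition state of the methylthio member.

How evenly do the two bonds change? In rising order of the synchronicity at the transition state: the methylthio member, 0.66, and the 2-furyl member, 0.69, about the same; the methoxymethyl member, 0.78, and the methyl member, 0.79, and the fluoro member, 0.80, about the same. Which of the two has come further? I take the members one at a time. At the transition state of the methylthio member, C2-O9 is less advanced than C7-C8. Likewise, at the transition state of the 2-furyl member, C2-O9 is less advanced than C7-C8. I move on to the two remaining carbon groups. At the transition state of the methoxymethyl member, C7-C8 is further along than C2-O9. In the same way, at the transition state of the methyl member, C7-C8 is further along than C2-O9.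

Now the charges, one atom at a time. I begin on the aldehyde side, at O9. In the optimised structures I find a charge of -0.50 e on O9 at the transition state of the methylthio member and a charge of -0.46 e on O9 at the transition state of the fluoro member. Then I cross to the atom that carries the group. At C2 the calculation has a charge of -0.14 e on C2 at the transition state of the methylthio member and a charge of -0.02 e on C2 at the transition state of the 2-furyl member. Two carbon groups give a charge of 0.00 e on C2 at the transition state of the methoxymethyl member and a charge of 0.03 e on C2 at the transition state of the methyl member. Fluorine on C2 gives a charge of 0.29 e on C2 at the transition state of the fluoro member. Does the charge on C2 go along with the barrier here?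

Among the five members, in five of the seven pairs that differ in both, the lower barrier in electronic energy above the separated molecules at ωB97M-V/def2-TZVP//B3LYP-D3(BJ)/def2-SVP in the gas phase goes with the more negative charge on C2 at the transition state, in the other two with the more positive: the two do not go one way together; in one further pair the barrier differs though that charge does not.

I turn to the two ends of the path. In rising order of the reaction energy in electronic energy between the separate, relaxed molecules of the two sides at ωB97M-V/def2-TZVP//B3LYP-D3(BJ)/def2-SVP in the gas phase: the fluoro member, -41.2 kcal/mol; the methylthio member, -35.0 kcal/mol; the methyl member, -32.7 kcal/mol, and the methoxymethyl member, -31.7 kcal/mol, about the same; the 2-furyl member, -29.2 kcal/mol. Does the reaction energy go along with the barrier here?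

Among the five members, in six of the seven pairs that differ in both, the lower barrier in electronic energy above the separated molecules at ωB97M-V/def2-TZVP//B3LYP-D3(BJ)/def2-SVP in the gas phase goes with the lower reaction energy between the separate, relaxed molecules of the two sides, in the other one with the higher; in one further pair the barrier differs though the reaction energy does not.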